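`N#CC[C:1](CC#N)=[S+:2][O-:7].N#C[C:5]#[C:9]C#N>>N#CC[C:1]1(CC#N)[S:2][O:7][C:9](C#N)=[C:5]1C#N`

`C[C:1](C)=[S+:2][O-:7].N#C[C:5]#[C:9]C#N>>C[C:1]1(C)[S:2][O:7][C:9](C#N)=[C:5]1C#N`

Each of the two reactions drawn here, read from left to right, is a 1,3-dipolar cycloaddition of a sulfine (a thiocarbonyl oxide) to an alkyne.

The single change sits on C1: the cyanomethyl member has two cyanomethyl groups there, the methyl member two methyl groups. Each of these groups is attached directly to C1, a reacting atom that gains a bond. In the cyanomethyl member, the cyano group of each arm stands on the methylene carbon bonded to C1. Everything else in the two drawings is shared.

The left-hand molecule in each reaction is a sulfine: C1 is double-bonded to S2, which has a formal positive charge and a single bond to O7, which has a formal negative charge. The partner is the same alkyne in both reactions, with C5 triple-bonded to C9 and one cyano group on each of these two carbons.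

Two bonds form: C1-C5 and O7-C9. C1-S2 drops to a single bond, and C5-C9 drops to a double bond. No bond is drawn as breaking, and S2 is still bonded to O7 in the products.

Each product is a neutral ring of five atoms, running C1, S2, O7, C9, C5. C1 is now a ring carbon that bears both of its groups. C5 and C9 are the ring's double-bonded carbons, each still carrying its cyano group.

The barriers are told in electronic energy, all of them at B3LYP-D3(BJ)/def2-SVP; no lower barrier is named where the two lie within 1.0 kcal/mol; the zero of both barriers is the separated molecules; one set of geometries, from the gas phase, serves both media.

In the gas phase, the cyanomethyl member has a barrier of 11.4 kcal/mol and the methyl member one of 7.1 kcal/mol; between the two lies a gap of 4.3 kcal/mol, the methyl member being the lower.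

The cyanomethyl member's barrier stands at 12.4 kcal/mol and the methyl member's at 7.2 kcal/mol in a conductor-like polarizable continuum model of acetonitrile; the methyl member's is the lower by 5.2 kcal/mol.

Between the gas phase and the conductor-like model of acetonitrile the two barriers move by +1.0 kcal/mol (the cyanomethyl member) and +0.1 kcal/mol (the methyl member); taken as the methyl member's barrier less the cyanomethyl member's, the gap is -4.3 kcal/mol in the gas phase and -5.2 kcal/mol in the conductor-like model of acetonitrile, a move of 0.9 kcal/mol.

Among 562 counted pairs that 457 reactions of the class form, the sizes of the moves have these medians: 3.0 kcal/mol for a barrier, 0.4 kcal/mol for a gap; for eight of ten gaps the move is 1.0 kcal/mol or less; among the 276 pairs with a called gap in the gas phase the order is the same in the conductor-like model of acetonitrile for 221, the other way round for 1 and too close to call for 54; the count holds this pair too.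

As for a further pair of this class, the gap in the conductor-like model of acetonitrile is estimated as the gap in the gas phase, plus or minus 1.0 kcal/mol in eight cases of ten; a barrier by itself moves by 3.0 kcal/mol in the median, at least twice as far as a gap (0.4 kcal/mol); the 1.0 kcal/mol comes from the spread of the gaps' moves and holds nothing of the error of the continuum model.

For this pair the gap's move is 0.9 kcal/mol: within the 1.0 kcal/mol of eight in ten; the pair's order holds: the methyl member has the lower barrier in the gas phase and in the conductor-like model of acetonitrile.

How often such an estimate holds was counted on some computed cases of the class; for further cases it may hold less often.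

The def2-SVP basis is too small for the bonds of oxidised sulfur. B3LYP-D3(BJ)/def2-SVP puts the gas-phase barriers too low: on the same geometries ωB97M-V/def2-TZVP gives 20.7 kcal/mol for the cyanomethyl member and 16.3 kcal/mol for the methyl member.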